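`CC(=O)[N-:2][N+:4](C)=[CH2:1].COC(=O)[CH:9]=[CH2:5]`

An acetyl group sits on N2 and a methyl group on N4 in the reaction `CC(=O)[N-:2][N+:4](C)=[CH2:1].COC(=O)[CH:9]=[CH2:5]>>COC(=O)[C@H:9]1[CH2:1][N:4](C)[N:2](C(C)=O)[CH2:5]1`. The step drawn here, read from left to right, is a 1,3-dipolar cycloaddition of an azomethine imine to an alkene. The azomethine imine `[CH2:1]=[N+:4](C)[N-:2]C(C)=O` is an open chain of three reacting atoms: C1, N4 and N2. C1 is a methylene end, bearing two hydrogens, and a double bond joins it to N4. N4 carries the formal positive charge and, besides its bonds to C1 and N2, the methyl group. N2 carries the formal negative charge and is bonded to N4 and to the carbonyl carbon of the acetyl group, which places that carbonyl directly next to a reacting atom. The alkene `[CH2:5]=[CH:9]C(=O)OC` offers two reacting atoms, C9 and C5, joined by a double bond. C5 is its methylene end, with two hydrogens. C9 bears one hydrogen and the methyl ester group, attached through the carbonyl carbon of the ester. The reacting ends are C1 and N2 in the azomethine imine and C9 and C5 in the alkene. Two bonds form in this step: C1-C9 joins the methylene end of the azomethine imine to the ester-bearing carbon of the alkene, and N2-C5 joins the acylated nitrogen to the methylene end of the alkene. C1-N4 drops to a single bond, and C9-C5 drops to a single bond. The product `COC(=O)[C@H:9]1[CH2:1][N:4](C)[N:2](C(C)=O)[CH2:5]1` has a new five-membered ring of C9, C1, N4, N2 and C5 and bears no formal charge. In it N4 carries its methyl group, N2 its acetyl group, and C9, now a stereocentre, the ester group and one hydrogen. Both barriers are electronic energies in the gas phase, counted from the complex of the two partners, on geometries from B3LYP-D3(BJ)/def2-SVP. Counted from the separated molecules this step's barrier at B3LYP-D3(BJ)/def2-SVP is negative, -1.4 kcal/mol: the two first bind to a complex 5.0 kcal/mol below them, and the saddle point still lies below where they started; so the barriers here count from that complex. One caution: in a basis of this size each partner borrows the other's basis functions once the two are close, which lowers the complex and the transition state by a few kcal/mol against the separated molecules (basis-set superposition). This step's barrier is 3.6 kcal/mol at B3LYP-D3(BJ)/def2-SVP and 5.9 kcal/mol at B3LYP-D3(BJ)/def2-TZVP: it moves by +2.3 kcal/mol. The 133 steps of its class computed alike show +2.3 kcal/mol in the median for that change, eight of ten between +1.6 kcal/mol and +2.9 kcal/mol: this step lies inside that span. What to allow for on a next step of this class computed alike: 0.7 kcal/mol around the barrier at B3LYP-D3(BJ)/def2-SVP with the class's median added, as in eight of ten or more of these steps. For this step too the sum came within the allowance: 5.9 kcal/mol, 0.0 kcal/mol from its barrier at B3LYP-D3(BJ)/def2-TZVP; taken as it is, the barrier at B3LYP-D3(BJ)/def2-SVP misses that at B3LYP-D3(BJ)/def2-TZVP by 2.3 kcal/mol; this step is one of the 133 steps counted.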